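Let us put the step on the board and take our time with it: `[C@H:5]1([c:9]2ccc(cc2)C(O)=O)O[C@@]1(c1ccc(CC)c(c1)CC)C.C1([N:2](C(c2c1cccc2)=O)[O:4])=O>>c1([C@@]2([C:5](O2)[c:9]2ccc(C(O)=O)cc2)C)ccc(CC)c(CC)c1.O=C1[N:2]([OH:4])C(=O)c2c1cccc2`.

We begin with the substrate on the left. It carries a three-membered ring of two carbons and one oxygen. C5 is one of those two carbons, and it bears H5 and a benzene ring, joined through C9, with a carboxylic acid group para to C9. The other ring carbon bears a methyl group and a second benzene ring with two ethyl groups. Now the partner: in the phthalimide oxyl, O4 sits on N2, and N2 stands between two carbonyl groups.

The reaction is a hydrogen atom transfer to the phthalimide N-oxyl radical.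

We read the change off the drawing. H5-O4 forms and C5-H5 breaks. The three-membered ring stays closed on both sides of the arrow. On the right, C5 carries no hydrogen, and O4 carries the former H5.

So we have questions for the board. Where does H5 stand between C5 and O4 at the saddle? Is it closer to the carbon or to the oxygen? We begin with the substrate, which has C5-H5 of length 1.09 Å at the start of the path. The saddle point shows lengths of 1.21 Å for H5-O4 and 1.34 Å for C5-H5. On the right of the arrow, O4 has an H5-O4 distance of 0.98 Å at the path's end.

We also look at the neighbours of the reacting atoms. C5-C9 is drawn single on both sides, and so is N2-O4. What lengths do these two bonds have in the three structures? On the carbon side we find a C5-C9 separation of 1.49 Å at the start of the path, a C5-C9 distance of 1.47 Å at the saddle and a C5-C9 distance of 1.38 Å at the path's product end. On the nitrogen side come an N2-O4 distance of 1.25 Å in the path's first minimum, an N2-O4 distance of 1.32 Å in the transition structure and an N2-O4 distance of 1.37 Å at the path's end.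

That leaves the energies. How high does the barrier lie, and where does the step finish? For these numbers, barriers are counted from the two partners' complex, as gas-phase electronic energy. Both geometries and energies stem from OrbMol v2, which is a neural network potential. The potential was fitted to ωB97M-V/def2-TZVPD. A small network taught on related steps at the potential's target DFT level corrected the electronic energies. The step has an activation barrier of 22.8 kcal/mol. The calculation assigns it an energy change of 6.6 kcal/mol between the path's two minima, the products staying together as one complex. The barrier is counted from a single arrangement and conformer of the partners, and a lower one may exist. The electronic energies hold no zero-point energy, while a hydrogen moves in this step. Not drawn is a hydrogen bond at the transition state and at the end, from H5 to a bridging oxygen.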